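What can be read off the drawings before any energy is asked for? The reactant `CN(N)[c:4]1[nH][cH:7][cH:2][n:9]1` is a five-membered ring holding two nitrogens and three carbons. C4 lies between the two ring nitrogens and bears the exocyclic nitrogen, which itself carries a methyl group and an amino group. N9 is the ring nitrogen that has no hydrogen, and it is bonded to C4 and C2. C7 and C2 each carry one hydrogen, and C7 is joined to the ring nitrogen that bears a hydrogen.

What has to happen to reach `CN(N)[C:4]12N[CH:7]1[CH:2]=[N:9]2`? C4-C7 forms across the ring, so the product holds a three-membered ring and a four-membered ring that share this new bond. C7-C2 drops to a single bond. C2-N9 rises to a double bond. C4-N9 drops to a single bond. At the saddle point the reacting atoms C4 and C7 form a ring of three atoms with the bridging nitrogen.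

A barrier is a number only once its conventions are fixed, and those come next: the level is B3LYP-D3(BJ)/def2-SVP in the gas phase and the energies are given in electronic energy, unless something else is named; a barrier is counted from the minimum at the reactant end of the path. That is also the level at which the saddle point and the two minima beside it were optimised; every other level is a single point on those structures.

Two questions are open. How much of the barrier belongs to the dispersion term? How does the barrier respond when this level is exchanged for another?

On the dispersion question, at B3LYP-D3(BJ)/def2-SVP, in electronic energy, the D3(BJ) dispersion term moves the barrier, counted from the minimum at the reactant end of the path, by 0.3 kcal/mol, which counts as about the same.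

On the change of level, going from B3LYP-D3(BJ)/def2-SVP to M06-2X/def2-TZVP//B3LYP-D3(BJ)/def2-SVP, in electronic energy in the gas phase, lowers the barrier, counted from the minimum at the reactant end of the path, by 4.2 kcal/mol.

How high, then, is the climb at each level? For this ring closure, with the saddle point and the minima on both sides kept as optimised at B3LYP-D3(BJ)/def2-SVP, the barrier in electronic energy above the minimum at the reactant end of the path in the gas phase comes to 95.7 kcal/mol at B3LYP-D3(BJ)/def2-SVP, 95.9 kcal/mol at B3LYP/def2-SVP and 91.5 kcal/mol at M06-2X/def2-TZVP.

What remains to be known is where the bicyclic product lies relative to the reactant. At the geometry's own level the calculation returns a reaction energy of 88.3 kcal/mol in electronic energy between the minima at the two ends of the path at B3LYP-D3(BJ)/def2-SVP in the gas phase. Taking the dispersion term away leaves a reaction energy of 88.5 kcal/mol in electronic energy between the minima at the two ends of the path at B3LYP/def2-SVP//B3LYP-D3(BJ)/def2-SVP in the gas phase. The last level in the series yields a reaction energy of 82.3 kcal/mol in electronic energy between the minima at the two ends of the path at M06-2X/def2-TZVP//B3LYP-D3(BJ)/def2-SVP in the gas phase.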